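For the step `CN(CC[N@H+:4]([C@@H]1CCNc2c(Cl)cc(Cl)cc21)[C@:7](Oc1ccccc1)(OC(C)(C)C)[O-:6])c1nc2nc(Cl)ccc2[nH]1.c1c[nH:8][c:5](cc1)=[O:2]>>N(c1[nH]c2ccc(Cl)nc2n1)(CC[N:4]([C@@H]1CCNc2c(Cl)cc(Cl)cc21)[C@@:7](OC(C)(C)C)(Oc1ccccc1)[OH:6])C.[n:8]1[c:5](cccc1)[OH:2]`, state which bonds change, describe the transition state and give the energy of the step.

O6-H8 and H4-O2 form; N4-H4 and N8-H8 break. The drawing shows a proton relay by way of 2-pyridone that turns a zwitterionic tetrahedral adduct into the neutral one.

In the substrate, N4 carries H4 and a formal positive charge, and it is bonded to C7 and to two further carbons. C7 carries O6, which has a formal negative charge, together with a phenoxy group and a tert-butoxy group. N4 and O6 are therefore joined through C7. In the pyridone, H8 sits on the ring nitrogen N8, and N8 is bonded to C5, which carries O2 as a carbonyl oxygen.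

H8 is bonded to N8 in the reactants and to O6 in the products. H4 is bonded to N4 in the reactants and to O2 in the products. In the products, neither N4 nor O6 carries a formal charge, O2 is part of a hydroxy group, and O2-C5 falls to a single bond. C7 keeps its four neighbours.

How long are the two bonds that break in the reactants? The calculation gives N4-H4 of length 1.04 Å at the path's reactant end and an N8-H8 distance of 1.04 Å at the path's start.

Which of the two bonds to oxygen is the shorter at the saddle point? O6-H8 in the transition structure, 1.07 Å, is shorter than H4-O2, 1.35 Å. And which of the two bonds to nitrogen? N4-H4 in the transition structure, 1.17 Å, is shorter than N8-H8, 1.49 Å. On the product side, the optimised structures have O6-H8 at 1.00 Å at the path's product end and an H4-O2 distance of 0.99 Å at the end of the path.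

The bond orders are of Wiberg's kind, from GFN2-xTB. What are the bond orders of these four bonds at the transition state? The two bonds that form show a bond order of 0.62 for O6-H8 in the transition state and a bond order of 0.31 for H4-O2. The two bonds that break show a bond order of 0.57 for N4-H4 and a bond order of 0.23 for N8-H8. The two carbon-oxygen bonds at the receiving oxygens show a bond order of 1.09 for C7-O6 and a bond order of 1.33 for O2-C5.

What remains is the energy of the step. Values are gas-phase electronic energy, measured from the minimum at the start of the path, where nothing else is named; at the start of the path the molecules lie together as a single complex. Energies and geometries come from OrbMol v2 (a neural network potential).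

How large is the barrier? In the calculation, the step has a 7.9 kcal/mol barrier. And what is the energy balance of the step? The calculation assigns it a reaction energy of 0.7 kcal/mol from the first minimum to the last, the products staying together as one complex. The path began from one initial conformer. The potential imitates ωB97M-V with def2-TZVPD. A fit to DFT on related steps lowered the energy of the saddle point by three tenths of a kcal/mol.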